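Look at the structures as drawn: `c1c2[nH]c(C#N)c(C[N:3]3CCN(CC3)c3ccccc3)c2ccc1.C[CH2:5][Br:7]>>[CH2:5]([N+:3]1(Cc2c([nH]c3ccccc23)C#N)CCN(CC1)c1ccccc1)C.[Br-:7]`. What sits on N3? You see two ring methylene groups of a six-membered ring, whose other nitrogen bears a phenyl group, and a methylene bridge to an indole ring, which carries a cyano group on the neighbouring ring carbon. And on C5? C5 carries a methyl group and Br7. Which bonds change? N3-C5 forms and C5-Br7 breaks, and in the product N3 bears a formal positive charge beside a free bromide ion.

In kind, the step is a halide displacement at carbon by a tertiary amine.

Now the open questions. How high is the barrier of this step? In which kind of energy is that height quoted, and from which zero? Let us fix the convention: counting starts at the separate molecules, with gas-phase electronic energy, if nothing else is said. Behind the coordinates and energies stands OrbMol v2, a neural network potential. For this step the computation finds a barrier of 24.1 kcal/mol in electronic energy above the separated molecules. The path was followed from a single starting conformer.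

What changes with the kind of energy? Here you move from the bare electronic energy straight to free energy, with its low modes treated after Grimme. That treatment lets each vibration count as something between an oscillator and a free rotor, the softer the vibration the closer to the rotor. What does this do to our step? On the scale of free energy (low modes after Grimme, at 298 K and 1 atm), the barrier counted from the separate molecules is 14.0 kcal/mol above its value in electronic energy. You now quote a barrier of 38.1 kcal/mol in free energy above the separate molecules.

And the zero? Is there a second one for two partners? Yes, the pair taken as one species, and for the same saddle point the calculation offers a barrier of 27.7 kcal/mol in electronic energy above the partners' complex. How far apart do the two zeros lie? From the two partners' complex the electronic barrier is 3.6 kcal/mol higher than from the separate molecules. And in free energy? There the calculation finds a barrier of 30.0 kcal/mol in free energy above the complex of both partners. The potential imitates ωB97M-V/def2-TZVPD.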